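`[H]/N=[CH:8]\[CH:7]=[C:1](\C)[O:5]C`

On C1 of the reactant sit a methyl group and the methoxy oxygen O5, and next to C1 stands C7, which bears one hydrogen and links the carbon-carbon double bond to the imine carbon C8: `[H]/N=[CH:8]\[CH:7]=[C:1](\C)[O:5]C>>[H]/N=[CH:8]\[O:5]C.C[C:1]#[CH:7]`. In this step, as in every member of its class, a carbon-oxygen bond forms, a carbon-carbon bond breaks, a carbon-oxygen bond breaks and a carbon-carbon double bond becomes a triple bond; the members are steps that start from one molecule, all from a public data set and recomputed here. Membership goes by the changing bonds and by which of them share an atom, not by what else the molecule bears; the largest member has 10 non-hydrogen atoms. The reactant is a single open chain that combines an enol ether with an imine: the nitrogen carries one hydrogen and is double-bonded to C8, C8 bears one hydrogen and a single bond to C7, and C7 is double-bonded to C1. O5 carries a methyl group of its own and has C1 as its only other neighbour. C8 and O5 are separated by C7 and C1 along the chain, and no bond joins them as drawn. The carbon-oxygen bond C8-O5 forms, while C7-C8 and C1-O5 break. C1-C7, drawn double in the reactant, becomes a triple bond. At the saddle point C1, C7, C8 and O5 make up a ring of four atoms. The one molecule gives two. In the imidate, C8 bears its hydrogen, the double bond to nitrogen and the new bond to O5, and O5 links C8 to its methyl group. In propyne, C7 bears one hydrogen and the triple bond, and C1 bears the triple bond and a methyl group. In this class one molecule passes through the saddle point; level, geometries and harmonic frequencies: B3LYP-D3(BJ)/def2-SVP; an ideal gas, 298.15 K, 1 atm; barriers count from the minimum at the reactant end of the path. To reach a free energy of activation the electronic barrier is corrected for zero-point energy, for thermal enthalpy and, through minus the temperature times its change, for entropy. This step's barrier goes from 89.8 kcal/mol in electronic energy to 85.2 kcal/mol in free energy: by -4.6 kcal/mol. Taken alone the entropy term amounts to -0.9 kcal/mol; with one molecule, translation is kept and rotation nearly so, and what changes is vibration. -3.0 kcal/mol is the median correction over 78 of the class's steps, and -4.5 kcal/mol to -2.0 kcal/mol holds four in five of them; the step told here lies under that range. An estimate for a further step of the class: its electronic barrier with 3.0 kcal/mol taken off, give or take 1.5 kcal/mol; at least four counted steps in five bear that out. On this step the rule predicts 86.8 kcal/mol, the calculation finds 85.2 kcal/mol, 1.6 kcal/mol away, outside the margin.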